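Question: how far along its path does the saddle point of the step `Clc1cccc(/[N:4]=[CH:3]/[O:6][c:5]2ccccc2)c1>>Clc1cccc([N:4]([CH:3]=[O:6])[c:5]2ccccc2)c1` lie, and where does that position stand among the steps of its class?

The bond C5-N4 forms and the bond C5-O6 breaks, while O6-C3 rises to a double bond and C3-N4 drops to a single bond. The step drawn here, read from left to right, is a Chapman rearrangement.

The reactant `Clc1cccc(/[N:4]=[CH:3]/[O:6][c:5]2ccccc2)c1` has N4, C3 and O6 linked in a row. C3 bears one hydrogen, a double bond to N4 and a single bond to O6, and it carries no carbon group. N4 has two bonded neighbours as drawn: C3 and a carbon of a chlorophenyl ring. The chlorine stands on that ring in the meta position relative to the carbon bonded to N4. O6 also has two bonded neighbours, C3 and C5. C5 is a carbon of a phenyl ring that bears no further group, and the two ring carbons next to C5 each carry a hydrogen.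

The product `[O:6]=[CH:3][N:4]([c:5]1ccccc1)c1cccc(Cl)c1` has a formyl group on nitrogen. C3 still bears its hydrogen, now with a double bond to O6 and a single bond to N4. N4 has three bonded neighbours: C3, C5 and the carbon of the chlorophenyl ring. O6 has C3 as its one remaining neighbour.

Read from left to right, the phenyl ring moves from O6 to N4 and stays attached through C5 at both ends of the step. C5 exchanges an oxygen neighbour for a nitrogen neighbour. C3 stays bonded to both N4 and O6, and the chlorophenyl ring stays on N4. Four bonds change in the same step: one forms, one breaks and two change their order. The two that matter for the position of the saddle point are the bonds at C5. How far have C5-N4 and C5-O6 come at the saddle point, and how does the position of this step compare with its class?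

Energies are electronic, at B3LYP-D3(BJ)/def2-SVP in the gas phase, counted from the minimum at the reactant end of the path; how far a bond has come means the share made of its change in Wiberg bond order between the path's two ends. The step has a barrier of 44.7 kcal/mol and a reaction energy of -17.3 kcal/mol. The saddle point in numbers: C5-N4 1.92 Å (bond order 0.46) and C5-O6 1.81 Å (bond order 0.50). On the mean the two forming and breaking bonds have come 47% of their way at the saddle point; the 111 steps of its class computed alike show a median of 46%, eight of ten between 45% and 47%: this step lies at the upper edge of that span, within a point of its end. Cut in two at their median reaction energy, -18.7 kcal/mol, these steps stand so: the more downhill half has its saddle points at a median of 46%, the other half at 46%: within a point of each other: in this class the two halves do not part; this step is of the less downhill half. The 116 classes computed alike, cut in three by their median reaction energies: in the most downhill third (-107.7 kcal/mol to -31.9 kcal/mol) the classes' saddle points lie at a median of 27%, in the middle third at 40%, in the third at the uphill end (-6.0 kcal/mol to +37.8 kcal/mol) at 51%; this step's class, at -18.7 kcal/mol, is of the middle third; for related steps textbooks know this direction, the more downhill the earlier the saddle point, as the Hammond postulate. Eight of ten or more of the steps of this step's class keep within one point of its median; allow for as much on a next step of the class.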